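In `C[Se@@:2](=[O:9])[CH2:5]/[CH:3]=[CH:8]/c1ccco1>>C[Se:2][O:9][C@H:8](c1ccco1)[CH:3]=[CH2:5]`, the bond C8-O9 has to be made and the bond C5-Se2 has to be broken. As drawn, from left to right, this step is a [2,3]-sigmatropic rearrangement of an allylic sulfoxide or selenoxide (the Mislow-Evans type). On the left stands `C[Se@@:2](=[O:9])[CH2:5]/[CH:3]=[CH:8]/c1ccco1`, a selenoxide: Se2 carries a methyl group and the methylene carbon C5 of an allyl chain, and it is doubly bonded to the oxygen O9. That chain runs from C5 to C3, and C3 is doubly bonded to C8, with the double bond drawn trans. C8 bears a furan ring, joined through the ring carbon next to the ring oxygen. Se2 is a stereocentre as drawn. On the right stands `[CH2:5]=[CH:3][C@H:8]([O:9][Se:2]C)c1ccco1`, in which Se2 holds the methyl group and O9 by single bonds. O9 is now joined to C8, which bears one hydrogen, the furan ring and C3, and which is a stereocentre as drawn. Se2-O9 drops to a single bond, C8-C3 drops to a single bond, and C3-C5 rises to a double bond, and the chain ends in a vinyl group on C8. At the transition state the reacting atoms form a ring of five atoms. The two levels differ in how the energy is computed, not in the structures: the geometries are those of B3LYP-D3(BJ)/def2-SVP; electronic energies in the gas phase are used throughout; reaction energies are differences between the reactant and the product, each at its lowest located minimum. For this step the calculation gives a reaction energy of -9.5 kcal/mol at B3LYP-D3(BJ)/def2-SVP and of -9.2 kcal/mol at ωB97M-V/def2-TZVP: the reaction energy shifts by +0.3 kcal/mol. Among the 139 steps counted for this class, the same change of level shifts the reaction energy by +8.8 kcal/mol in the median, by +2.1 kcal/mol to +10.7 kcal/mol in eight of ten; this step, one of those counted, lies under that span. With a further step of this class in hand, add 8.8 kcal/mol to its reaction energy at B3LYP-D3(BJ)/def2-SVP to estimate the one at ωB97M-V/def2-TZVP, with a margin of 6.7 kcal/mol (how far that span reaches from its median); the margin is on the shift between the two levels alone, not on how accurate either level is. This step by the rule: -9.5 kcal/mol plus 8.8 kcal/mol comes to -0.7 kcal/mol; the calculation at ωB97M-V/def2-TZVP has -9.2 kcal/mol; the difference, 8.5 kcal/mol, is outside the margin.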